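`ClC(Cl)(Cl)[C:4](=[NH:8])[O:7][CH2:6]/[CH:5]=[CH:3]/c1ccc(Br)cc1`

A trichloromethyl group sits on C4 and a para-bromophenyl ring sits on C3 in the step as drawn, `ClC(Cl)(Cl)[C:4](=[NH:8])[O:7][CH2:6]/[CH:5]=[CH:3]/c1ccc(Br)cc1>>ClC(Cl)(Cl)[C:4]([NH:8][C@@H:3](c1ccc(Br)cc1)[CH:5]=[CH2:6])=[O:7]`. As drawn, from left to right, this step is a [3,3]-sigmatropic rearrangement of an allylic imidate to an amide (the Overman type).

What lies between those two groups in the reactant? C4 carries N8 by a double bond, and N8 bears one hydrogen. C4 also carries O7 by a single bond. O7 leads to the methylene carbon C6, and C6 to C5. C5 is joined to C3 by a double bond, drawn trans, and C3 holds the ring and one hydrogen. The six atoms N8, C4, O7, C6, C5 and C3 lie in one open chain, with N8 and C3 at its ends.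

Which bonds are made and lost? N8-C3 forms, joining the two ends of that chain, and O7-C6 breaks.

What becomes of the bonds between them? C4-O7 rises to a double bond and N8-C4 drops to a single bond. C6-C5 rises to a double bond and C5-C3 drops to a single bond.

What is new in the product? C3 now bears N8, C5, the ring and one hydrogen, and it is drawn with a defined configuration. O7 is a carbonyl oxygen on C4, and C6 is a terminal methylene end.

In this class one molecule passes through the saddle point; its barriers here are measured from the reactant at its lowest located minimum, at B3LYP-D3(BJ)/def2-SVP, gas phase, on that level's own geometries and harmonic frequencies. The zero-point energy is the vibrational energy left at absolute zero; the saddle point's share less the starting point's is added to the electronic barrier. -1.3 kcal/mol: that is the correction of this step, whose barrier is 26.9 kcal/mol in electronic energy and 25.6 kcal/mol with zero-point energy. -1.2 kcal/mol is the median correction over 226 of the class's steps, and -1.7 kcal/mol to -0.9 kcal/mol holds four in five of them; the step told here lies inside that range. With only the electronic barrier of a further step in hand: take off 1.2 kcal/mol, keep 0.5 kcal/mol as margin; at least four of five counted steps lay inside. On this step the rule predicts 25.7 kcal/mol, the calculation finds 25.6 kcal/mol, 0.1 kcal/mol away, inside the margin.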